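We begin at the reactant end of the path, with both molecules on the board and every bond as drawn: `COC(=O)[c:1]1nc[cH:2][n:9][n:6]1.CC(C)[C:3]#[CH:5]>>COC(=O)[c:1]1nc[cH:2][c:3](C(C)C)[cH:5]1.[N:9]#[N:6]`. On the left stands a ring of six atoms, three of them nitrogen and three carbon, and beside it a terminal alkyne. The ring carbon C1 carries the ester group and is bonded to N6. The ring carbon C2 carries a hydrogen and is bonded to N9. N6 and N9 are bonded to each other. In the alkyne, C3 carries the isopropyl group and C5 carries the hydrogen. Comparing the two sides of the drawing, C1-C5 and C2-C3 form, and C1-N6 and N9-C2 break. C3 and C5 stay bonded to each other, now inside the new ring, and N6 and N9 stay bonded to each other as they leave in dinitrogen.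

As drawn, from left to right, this step is a Diels-Alder reaction of a triazine or pyridazine with an alkyne in which dinitrogen leaves in the same kinetic step. From the saddle point the path followed at this level leads down to the aromatic ring and dinitrogen and passes the bicyclic adduct's geometry without stopping at a minimum.

Two conventions go on the corner of the board. For everything that comes, read every energy as electronic energy at B3LYP-D3(BJ)/def2-SVP in the gas phase unless the sentence names something else, and every barrier as measured from the complex of the two partners. For the bonds, bond orders are Wiberg bond orders in the IAO basis.

Where does the transition state lie? The transition state comes at 17% of the stretch of the path in which the bonds change. There we read the four drawn bonds at C1 and C2, the two to the alkyne carbons and the two to the ring nitrogens: the point at 17% of the stretch of the path in which the bonds change has an electronic energy at B3LYP-D3(BJ)/def2-SVP in the gas phase of 25.4 kcal/mol above the complex of the two partners, with 2.14 Å for C1-C5 (bond order 0.35), 2.20 Å for C2-C3 (0.33), 1.39 Å for C1-N6 (1.20), 1.38 Å for N9-C2 (1.27).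

How high is the barrier? The calculation gives a barrier of 25.4 kcal/mol in electronic energy above the complex of the two partners at B3LYP-D3(BJ)/def2-SVP in the gas phase. Beside it stands a barrier of 26.3 kcal/mol in electronic energy above the complex of the two partners at ωB97M-V/def2-TZVP//B3LYP-D3(BJ)/def2-SVP in the gas phase.

How far along are the four bonds at this saddle point? The four forming and breaking bonds have made 20% of their change in bond order at the transition state, on average: by that measure (under 40% early, over 60% late) it is early; where it lies on the way, in per cent of the stretch, is another measure. Which of the two new bonds has come further there, C1-C5 or C2-C3? At the transition state, C1-C5 and C2-C3 are about equally far along. And which of the two ring bonds that break, C1-N6 or N9-C2? C1-N6 and N9-C2 are about equally far along at the transition state.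

Do the bonds change together or one after the other along the path? Along the path C1-C5 and C2-C3 change together. For C1-N6, along the path C1-C5 changes before C1-N6, and along the path C1-N6 lags behind C2-C3. For N9-C2, along the path N9-C2 lags behind C1-C5, and along the path N9-C2 lags behind C2-C3.

Where along the stretch does each bond get to the midpoint of its change? C1-C5 reaches half of its change at 29% of the stretch of the path in which the bonds change, and C2-C3 reaches half of its change at 31% of that stretch. For the pair that breaks, C1-N6 reaches half of its change at 60% of that stretch, and N9-C2 reaches half of its change at 65% of that stretch. The path runs in two stages through a single transition state, with no minimum between them.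

Now we move on to the bonds at N6 and N9, C1-N6 and N9-C2, with the two new bonds beside them: the point at 75% of the stretch of the path in which the bonds change has an electronic energy at B3LYP-D3(BJ)/def2-SVP in the gas phase of 30.6 kcal/mol below the complex of the two partners, with 1.46 Å for C1-C5 (bond order 1.15), 1.46 Å for C2-C3 (1.13), 1.94 Å for C1-N6 (0.39), 1.81 Å for N9-C2 (0.49).

The path goes on beyond the point at 75% of that stretch: the energy there is still 69.0 kcal/mol above the minimum at the product end of the path. The step as a whole has a reaction energy in electronic energy between the minima at the two ends of the path at B3LYP-D3(BJ)/def2-SVP in the gas phase that comes to -99.6 kcal/mol.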